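Start with the groups that sit at the reacting atoms, and read them off this drawing: `C1C[C:7](=[O+:4][O-:8])C1.CC1([SH:1])CC1>>CC1([S:1][C:7]2([O:4][OH:8])CCC2)CC1`.

As drawn, from left to right, this step is an addition of the S-H bond of a single thiol molecule across a carbonyl oxide, computed in the gas phase.

Take the carbonyl oxide, `[O-:8][O+:4]=[C:7]1CCC1`, and ask what sits at its carbon. C7 is a member of a cyclobutane ring and carries no hydrogen, and its double bond goes to O4. O4 bears a formal plus charge, and O8, the terminal oxygen bound to it, bears a formal minus charge.

And the thiol, `CC1([SH:1])CC1`? S1 carries H1 and stands on a cyclopropane ring carbon, and that same carbon bears a methyl group.

Now look across to the right-hand side, where you find a single molecule, `CC1([S:1][C:7]2([O:4][OH:8])CCC2)CC1`. Which bonds are new there? You can find two. C7-S1 forms and joins the two carbon frameworks through sulfur, and O8-H1 forms at the terminal oxygen. Which bond is gone? S1-H1 breaks, which leaves S1 with two carbon partners and no hydrogen.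

What has happened at C7? C7-O4 drops to a single bond, and C7 ends with four single bonds. O4 and O8 now form a hydroperoxy group on C7, and you can draw both oxygens without a formal charge.

Throughout this class two molecules become one; energies, geometries and harmonic frequencies alike come from B3LYP-D3(BJ)/def2-SVP, gas phase; the two reaction energies told here are taken between the separate, relaxed molecules of the two sides, as the product side's energy less the reactant side's; each species counts as an ideal gas at 1 atm, 298.15 K; what is called the entropy term is minus the temperature times the change of entropy: plus where entropy is lost, minus where it is gained.

A correction of +17.9 kcal/mol leads from this step's reaction energy of -49.1 kcal/mol in electronic energy to -31.2 kcal/mol in free energy.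

The entropy term alone comes to +13.7 kcal/mol: the product is one molecule where two moved and turned freely, and that motion is now vibration; the remaining +4.2 kcal/mol of the correction comes from zero-point energy and thermal enthalpy.

Whatever the class, over 30,148 computed steps in which two molecules become one, the largest with 28 non-hydrogen atoms, the corrections have +18.1 kcal/mol as their median, and four in five of them lie from +16.0 kcal/mol to +19.8 kcal/mol; for a similar step of a class not counted here the rule by the count of molecules says: add 18.1 kcal/mol to its electronic reaction energy; margin 2.1 kcal/mol. That count is mostly of cycloadditions, though, and a whole class of any kind can lie outside its margin, often at about 15 kcal/mol.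

The 92 steps counted for this class have their median correction at +17.8 kcal/mol, and four in five of the corrections lie between +17.0 kcal/mol and +19.1 kcal/mol; the step told here stands inside that range.

The class's own rule puts the reaction energy in free energy of a further step of the class at its electronic reaction energy plus 17.8 kcal/mol, margin 1.3 kcal/mol, and at least four in five of the counted corrections lie that near the median; both margins are on the correction between the two kinds of energy, neither on the level's own error.

For this step the count of molecules alone leads to -31.0 kcal/mol, the calculation to -31.2 kcal/mol: a gap of 0.2 kcal/mol, inside the count's margin of 2.1 kcal/mol.

With the class known, -49.1 kcal/mol plus 17.8 kcal/mol comes to -31.3 kcal/mol, which leaves 0.1 kcal/mol to the computed -31.2 kcal/mol, inside the class's margin of 1.3 kcal/mol; here the class's rule comes nearer.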